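What barrier does the step `[H]/[N:2]=[CH:8]/[CH:1]=[C:7](\C)O.[CH4:9]>>C[C:7](O)(/[CH:1]=[CH:8]\[NH2:2])[CH3:9]` have in two kinds of calculation, and what does that say for a next step of its class? C7 bears a methyl group and a hydroxyl group and is double-bonded to C1, which bears one hydrogen. C1 is singly bonded to C8, which also bears one hydrogen and is double-bonded to N2, and N2 carries one hydrogen of its own. The partner is methane, whose carbon C9 holds H9 among its four hydrogens. A carbon-carbon bond forms, a hydrogen-nitrogen bond forms, a carbon-hydrogen bond breaks, a carbon-carbon single bond becomes a double bond, a carbon-carbon double bond becomes a single bond and a carbon-nitrogen double bond becomes a single bond: this pattern the step shares with the other members of its class, steps that start from two molecules, all from a public data set, all recomputed alike. Membership goes by the changing bonds and by which of them share an atom, not by what else the molecules bear; the largest member has 9 non-hydrogen atoms. Methane is split across the two ends of the chain, C7 and N2. C7-C9 is the new bond at one end, N2-H9 the new bond at the other, and C9-H9 breaks in the same step. Along the chain, C7-C1 drops to a single bond, C1-C8 rises to a double bond and N2-C8 drops to a single bond. At the saddle point the reacting atoms N2, C8, C1, C7, C9 and H9 form a ring of six atoms. New in the product `C[C:7]([CH3:9])(O)/[CH:1]=[CH:8]\[NH2:2]` are the methyl group of C9 on C7, which now bears two methyl groups, the hydroxyl group and C1, and the amino group at N2, which now bears the former H9 beside its own hydrogen. The geometries come from B3LYP-D3(BJ)/def2-SVP; the barriers, electronic energies in the gas phase, count from the separated molecules. +6.4 kcal/mol: by so much this step's barrier moves from B3LYP-D3(BJ)/def2-SVP, 44.9 kcal/mol, to ωB97M-V/def2-TZVP, 51.3 kcal/mol. Eight of ten of the 51 steps of its class computed alike show a move between +6.2 kcal/mol and +9.9 kcal/mol, with a median of +7.4 kcal/mol: this step lies inside that span. Take the barrier at B3LYP-D3(BJ)/def2-SVP of a next step computed alike and add the median of its class; the barrier at ωB97M-V/def2-TZVP should lie within 2.5 kcal/mol of that: of the steps counted, eight of ten or more bear that out. Left as it stands, this step's 44.9 kcal/mol at B3LYP-D3(BJ)/def2-SVP lies 6.4 kcal/mol from its barrier at ωB97M-V/def2-TZVP; the sum with the median, 52.3 kcal/mol, is 1.0 kcal/mol off, within the allowance. The 51 steps counted include this step.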